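Stand with me at the reactant end of the path, and read the structures before anything else. Here is the reaction as drawn: `CCO/[C:4](=[CH:1]/[CH-:8][N+:3](C)=[CH2:2])[CH3:6]>>CCO[C:4](/[CH:1]=[CH:8]\[N:3](C)[CH3:2])=[CH2:6]`. On the left you have C4, which carries the ethoxy group and the methyl carbon C6 and has a double bond to C1. C1 is joined to C8, which bears the formal negative charge, and C8 is joined to N3, which bears the formal positive charge. N3 carries a methyl group of its own, which the drawing leaves untouched, and a double bond to the methylene carbon C2. H6 is one of the hydrogens on C6. Trace the chain from C6 through C4, C1, C8 and N3, and you arrive at C2. As drawn, from left to right, this step is a [1,6] shift of hydrogen from a methyl group, cis to the dipole on the far carbon of the vinyl group, to the methylene end of a vinyl azomethine ylide, giving an N-methyl-1-aminodiene.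

Now compare the two sides of the drawing, bond by bond. Bond orders are Wiberg bond orders in the IAO basis and charges are IAO charges. H6-C6 breaks and H6-C2 forms. You also see C6-C4 rise to a double bond and C1-C8 rise to a double bond, while C4-C1 drops to a single bond and N3-C2 drops to a single bond. On the right, C2 has become a methyl group on N3, C6 has become a methylene end on C4, and the formal charges on C8 and N3 are gone.

Along the path the bonds change in one stage. Walk along it with me now, and keep your eyes on H6. Unless the sentence names something else, read every energy as electronic energy at B3LYP-D3(BJ)/def2-SVP in the gas phase and every barrier as measured from the minimum at the reactant end of the path.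

Look at H6 with its two neighbours, C2 and C6. The point at 3% of the stretch of the path in which the bonds change has an electronic energy at B3LYP-D3(BJ)/def2-SVP in the gas phase of 1.1 kcal/mol above the minimum at the reactant end of the path, with 1.95 Å for H6-C2 (bond order 0.10), 1.13 Å for H6-C6 (0.84).

Where does the transition state lie? The transition state is reached at 44% of the stretch of the path in which the bonds change.

How far have the bond changes come there? Judged by how far the bond changes have come at the transition state, 35% on average (under 40% early, over 60% late), the transition state is early; the per cent of the stretch says where it lies on the way, which is another measure.

And how high does that saddle point stand? The calculation gives a barrier that comes to 3.9 kcal/mol above the minimum at the reactant end of the path, in electronic energy at B3LYP-D3(BJ)/def2-SVP in the gas phase. Beside it you have a barrier that comes to 7.2 kcal/mol above the minimum at the reactant end of the path, in electronic energy at ωB97M-V/def2-TZVP//B3LYP-D3(BJ)/def2-SVP in the gas phase.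

Beyond the transition state, turn again to H6-C2 and H6-C6. The point at 73% of the stretch of the path in which the bonds change has an electronic energy at B3LYP-D3(BJ)/def2-SVP in the gas phase of 9.0 kcal/mol below the minimum at the reactant end of the path, with 1.13 Å for H6-C2 (bond order 0.81), 1.73 Å for H6-C6 (0.13). At 73% of that stretch the path is not yet at its end: the energy there lies 13.0 kcal/mol above the minimum at the product end of the path. For the step as drawn, the calculation gives a reaction energy that comes to -22.0 kcal/mol between the minima at the two ends of the path, in electronic energy at B3LYP-D3(BJ)/def2-SVP in the gas phase.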